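Picture somebody who is handed only the two drawings. The forecaster thought at once of a cyano group that wanders across the molecule. Look at what the drawings say. The reactant is `C[C:3](N)([C:8]#N)[C:2](N)=[O:5]` and the product is `C/[C:3](N)=[C:2](/N)[O:5][C:8]#N`. In the reactant C8, the carbon of the cyano group, is attached to C3, which also bears a methyl group and an amino group. Next to C3 stands C2, the amide carbon with its own amino group and its oxygen O5. In the product C8 is attached to O5. The bond C3-C8 breaks. The bond C8-O5 forms. The bond C3-C2 rises to a double bond, and C2-O5 drops to a single bond.

How did the reasoning go on from there? The forecaster reasoned that the two amino groups would push electron density toward the departing carbon. It reasoned that the migrating group should therefore travel with cyanide-like character, and that the skeleton left behind should be stabilised as an amino-substituted cation. The forecaster argued that this ionic character would ease a shift that should otherwise be very costly. It also thought that the absence of a solvent should leave the separation of charge unassisted, and that the bridging arrangement would still cost energy. The barrier it expected was weighed between these two considerations.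

What about the geometry? The forecaster pictured C8 reaching across from C3 to O5, so that the old bond should be stretched past an ordinary single bond. The new bond was expected to be still long, since the forecaster assumed that C8 would be attached only weakly on both sides. The forecaster judged that breaking and making should be about equally advanced and that the two order changes in the skeleton should be midway, so it expected a central transition state.

Now to the computed path. At the saddle point the reacting atoms C3, C2, O5 and C8 form a ring of four atoms, and the vibration that carries the system across it has a single imaginary frequency of 621i cm-1. Where does C8 stand relative to the oxygen? The optimised structure has C8-O5 at 1.48 Å at the transition state. On this distance, the forecast of 1.90 Å for C8-O5 is 0.42 Å longer than the calculated value. For reference, the finished bond shows C8-O5 at 1.28 Å at the product end of the path. Then the bond that is given up. It starts with C3-C8 at 1.48 Å at the reactant end of the path, and at the saddle point you find C3-C8 at 1.99 Å at the transition state. The forecast of 2.10 Å for C3-C8 is 0.11 Å longer than the calculated value and counts as a hit.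

How high is the saddle point? One convention before the energy: barriers are counted from the minimum at the reactant end of the path; unless something else is named they are given in electronic energy, in the gas phase, at ωB97M-V/def2-TZVP//B3LYP-D3(BJ)/def2-SVP. The calculation finds a barrier in electronic energy above the minimum at the reactant end of the path at ωB97M-V/def2-TZVP//B3LYP-D3(BJ)/def2-SVP in the gas phase that comes to 82.8 kcal/mol. Set against that number, the blind forecast of 40.0 kcal/mol for the barrier in electronic energy above the minimum at the reactant end of the path at ωB97M-V/def2-TZVP//B3LYP-D3(BJ)/def2-SVP in the gas phase lies 42.8 kcal/mol under the calculated value. The whole step comes with a reaction energy in electronic energy between the minima at the two ends of the path at ωB97M-V/def2-TZVP//B3LYP-D3(BJ)/def2-SVP in the gas phase that comes to 38.3 kcal/mol.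

How far along are the bonds when the top is reached? You need a second convention here: charges are IAO charges and bond orders are Wiberg bond orders in the IAO basis, at B3LYP-D3(BJ)/def2-SVP. Counted that way, C8-O5 has made 66% of its change in bond order at the transition state, and C3-C8 has made 59% of its change in bond order. As for the course of the change, along the path C8-O5 and C3-C8 change together, and the path has a single stage. The skeleton shows a C3-C2 bond order of 1.16 at the transition state and a C2-O5 bond order of 1.18. For the pair, on average the two forming and breaking bonds stand at 62% of their change in bond order. That leaves the position of the saddle point on the path: the blind forecast that the transition state would be central does not hold: this is a late transition state.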